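The propyl member: `CCC[C@H:1]1[CH2:2][C:7](=O)[O:5]1>>CCC[CH:1]=[CH2:2].O=[C:7]=[O:5]`. The 3-(trifluoromethyl)phenyl member: `O=[C:7]1[CH2:2][C@@H:1](c2cccc(C(F)(F)F)c2)[O:5]1>>O=[C:7]=[O:5].FC(F)(F)c1cccc([CH:1]=[CH2:2])c1`. Taken from left to right as drawn, the one reaction is a loss of carbon dioxide from a beta-lactone ([2+2] cycloreversion to an alkene) and so is the other.

The single change between the two structures is the group on C1: a propyl group in the propyl member, a 3-(trifluoromethyl)phenyl group in the 3-(trifluoromethyl)phenyl member. The left-hand side of each reaction is one molecule, a beta-lactone with a four-membered ring. Around that ring C1 is bonded to C2 and O5, and C7 to C2 and O5; C7 also carries a carbonyl oxygen outside the ring. C1 is a stereocentre, and C2 is a methylene carbon. The right-hand side of each reaction is two molecules, an alkene and carbon dioxide. The bonds C2-C7 and C1-O5 break, and the ring is gone. C2-C1 rises to a double bond, which is the alkene's; O5-C7 rises to a double bond, and C7 now holds O5 and the carbonyl oxygen as carbon dioxide. C1 is no stereocentre on the right-hand side. The changed group sits directly on C1, an atom whose bonds change, on both sides: on the left on the ring carbon bonded to O5, on the right on the alkene carbon, with C2 as the methylene end. In the propyl member a chain carbon is bonded to C1. In the 3-(trifluoromethyl)phenyl member a benzene ring carbon is bonded to C1, and the trifluoromethyl group stands further off, meta to that carbon on the benzene ring.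

The four numbers rest on the structures optimised in the gas phase; for both members the reaction energy is taken between the separate, relaxed molecules of the two sides, right-hand side less left-hand side; the four reaction energies are electronic energies, computed at B3LYP-D3(BJ)/def2-SVP; which member has the lower, that is the more negative, reaction energy is said only for differences above 1.0 kcal/mol. In the gas phase the propyl member shows a reaction energy of -6.9 kcal/mol, the 3-(trifluoromethyl)phenyl member one of -11.8 kcal/mol; the two differ by 4.9 kcal/mol, with the 3-(trifluoromethyl)phenyl member the lower. In a conductor-like polarizable continuum model of acetonitrile, -3.3 kcal/mol is computed as the reaction energy of the propyl member, -9.1 kcal/mol as that of the 3-(trifluoromethyl)phenyl member: a difference of 5.8 kcal/mol, and the 3-(trifluoromethyl)phenyl member lies lower. On paper, the 3-(trifluoromethyl)phenyl member's reaction forwards and the propyl member's backwards add up to an exchange, whose energy is the 3-(trifluoromethyl)phenyl member's reaction energy less the propyl member's. The shifts from the gas phase to the conductor-like model of acetonitrile are +3.6 kcal/mol (the propyl member) and +2.7 kcal/mol (the 3-(trifluoromethyl)phenyl member); the difference between the two changes by 0.9 kcal/mol, from -4.9 kcal/mol to -5.8 kcal/mol. From 106 reactions of this class 196 pairs were formed and counted: signs aside, the median is 2.7 kcal/mol for a reaction energy's shift and 0.6 kcal/mol for a difference's change, and 1.0 kcal/mol bounds the change in eight pairs out of ten; a lower member is named in the gas phase in 140 pairs; in the conductor-like model of acetonitrile that member stays lower in 120, gives way in none, and the call is too close in 20; this pair was itself counted. If a further pair from the class is to be judged, the difference in the gas phase serves as the estimate in the conductor-like model of acetonitrile, to within 1.0 kcal/mol eight times out of ten; of the 140 ranked pairs the ranking survives in 120; one reaction energy alone shifts by 2.7 kcal/mol in the median, at least double the 0.6 kcal/mol of a difference; whether the continuum model is right in itself, these counts do not say. Held against that rule, this pair's difference changes by 0.9 kcal/mol, within the rule's 1.0 kcal/mol; the 3-(trifluoromethyl)phenyl member stays the lower member, in the gas phase and in the conductor-like model of acetonitrile.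

How often such an estimate holds was counted on some computed cases of the class; for further cases it may hold less often.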